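The structures as drawn are `c1ccc(cc1)C[N:9]1[C@@H](CNC(=O)c2cccc(c2OC)OC)CCC1.c1c(ccc(F)c1)[CH2:4][Br:2]>>COc1cccc(C(=O)NC[C@H]2CCC[N@@+:9]2(Cc2ccccc2)[CH2:4]c2ccc(F)cc2)c1OC.[Br-:2]`. The substrate holds a saturated five-membered ring with one nitrogen. N9 is that ring nitrogen, and it bears a benzyl group; the ring carbon next to it carries the methylene that links to the amide. C4 is a methylene group between Br2 and a benzene ring with fluorine para to it. What happens here is a substitution of halide by a tertiary amine. Here N9-C4 forms and C4-Br2 breaks; in the product N9 bears a formal positive charge and Br2 is bromide.

From the structures one would expect the ring on C4 to help, since it could delocalise charge at the flattened carbon. The forecaster judged the para fluorine to have little net effect. N9 was expected to be a good nucleophile, but its benzyl group and the substituted ring carbon beside it should add a cost at the new quaternary centre. The forecaster weighed these effects against each other to reach its figure for the barrier. The forecaster reasoned that bromide should depart easily from a benzylic carbon, so that C4-Br2 should stretch at the transition state. The forecaster expected N9-C4 to stay above its final length, and the groups around N9 should prevent closer approach.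

The optimised structures give a C4-Br2 separation of 1.96 Å at the reactant end and N9-C4 at 1.53 Å at the end of the path. At the saddle point, the two bonds that change measure 2.10 Å for N9-C4 and 2.53 Å for C4-Br2 in the transition state. On the forming bond, the guess of 2.10 Å for N9-C4 came out right to the printed digit. The forecast of 2.50 Å for C4-Br2 turned out 0.03 Å too short.

How far has each bond changed? GFN2-xTB provided charges and Wiberg bond orders. The optimised saddle point carries a bond order of 0.29 for N9-C4 at the saddle point and a bond order of 0.49 for C4-Br2. Which partner gives electrons? The substrate has given up charge at the transition state, and the fluorobenzyl bromide has taken up charge at the transition state.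

What is the barrier? The structures and energies were taken from OrbMol v2 (a neural network potential). Counting starts at the complex of both partners, with gas-phase electronic energy, save where noted. The calculation arrives at a barrier that comes to 22.9 kcal/mol. The blind forecast of 19.0 kcal/mol for the barrier lay 3.9 kcal/mol too low. The path began from a single starting conformer. The potential was trained to match ωB97M-V with def2-TZVPD.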